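In `N=[C:9]=[CH:1][CH3:2].[NH:5]=[CH2:4]>>[H]/N=[C:9]1/[CH:1]([CH2:4][NH2:5])[CH2:2]1`, the first reaction, C9 is the central carbon of a ketenimine, held by one double bond to the unlabelled nitrogen and by another to C1. C1 carries one hydrogen and the methyl carbon C2. H2 is one of the three hydrogens on C2. The nitrogen at the other end of the ketenimine bears a hydrogen of its own, which stays unlabelled. The partner is methanimine: C4 is its methylene carbon and N5 its nitrogen, joined by a double bond, with one hydrogen on N5. Counted off the structures, the ketenimine has five bonds to hydrogen and methanimine three. No atom in either molecule bears a formal charge, and neither molecule holds a ring.

Three bonds form in the first reaction and one breaks. The C2-H2 bond breaks, and H2 ends on N5, where N5-H2 forms. C1-C4 forms, and the carbon of methanimine now hangs on the ketenimine chain. C2-C9 forms, and the new bond closes a three-membered ring of C9, C1 and C2. Two further bonds stay in place with a new drawn order: C4-N5 drops to a single bond, and C1-C9 drops to a single bond. The bond from C9 to the unlabelled nitrogen is double on both sides of the arrow. At the transition state the reacting atoms form a ring of six atoms, running from C2 through H2, N5, C4 and C1 to C9 and back to C2. The product is one molecule: a three-membered carbon ring with an imine group on C9, a methylene group at C2, and on C1 a side chain of C4 and N5. N5 ends that side chain as a primary amino group with two hydrogens, the former H2 among them. What the product has and the starting molecules lack is the ring and the amino group; the cumulated double bonds of the ketenimine and the double bond of methanimine are gone.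

In `[CH2:8]=[CH2:10].[H]/N=[C:12](/N)[C:6](=O)CC>>[H]/N=[C:12](/N)[CH2:8][CH2:10][C:6](=O)CC`, the second reaction, C8 and C10 are the two carbons of ethene, each a methylene group, joined by a double bond. The partner holds two functional groups side by side. C6 is the carbonyl carbon of a ketone: it carries a double bond to oxygen, an ethyl group and a single bond to C12. C12 is the central carbon of an amidine: it carries a double bond to an imine nitrogen with one hydrogen and a single bond to an amino group. Ethene has four bonds to hydrogen and the partner eight: one on the imine nitrogen, two on the amino nitrogen and five in the ethyl group. Here too no atom bears a formal charge and neither molecule holds a ring.

Two bonds form in the second reaction and one breaks. C6-C12 breaks, and the ketone and the amidine come apart. C10-C6 forms, which ties the ketone carbon to one end of ethene. C8-C12 forms, which ties the amidine carbon to the other end. C10-C8 drops to a single bond. At the transition state the reacting atoms form a ring of four atoms: C6, C12, C8 and C10. The product is one open chain in which C8 and C10 stand as two methylene groups between C12 and C6. The ketone keeps its oxygen and its ethyl group, the amidine keeps its imine and amino nitrogens, and every hydrogen stays on the atom that carried it. New at the end is the two-carbon link between the two groups; gone are their direct bond and the double bond of ethene.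

Both reactions start from two neutral molecules and end with one. Both join carbon to carbon, both break one bond, and in both a double bond of a starting molecule ends single. Each product also keeps a carbon-nitrogen double bond that a starting molecule already had. The drawings part on much else. The first reaction forms three bonds and the second two. The bond that breaks joins carbon to hydrogen in the first reaction and carbon to carbon in the second. A hydrogen changes its atom in the first reaction alone. The first reaction closes a three-membered ring, while the second gives an open chain. The reacting atoms make a ring of six in the first reaction and of four in the second. The first reaction holds six heavy atoms, the second nine, and oxygen appears in the second alone.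

Set against each other, one or more of the bonds that form or break in the first reaction end at a hydrogen atom, in the second reaction none does; both start from two molecules and end as one; the two are paired because their electronic barriers lie within 5.0 kcal/mol, their heavy atoms within three, they share no molecule and are not of one class. Each drawing fixes a start and an end; the structure between them, the saddle point, comes from the calculation. All barriers here stand at ωB97M-V/def2-TZVP on geometries from B3LYP-D3(BJ)/def2-SVP in the gas phase; each barrier is counted from the separated molecules. A frequency calculation at B3LYP-D3(BJ)/def2-SVP gives the zero-point and thermal terms; the temperature is 298.15 K. From electronic energy to free energy, the first reaction's barrier in kcal/mol reads 57.7 (electronic energy), 56.7 (zero-point energy added), 55.5 (enthalpy), 68.5 (free energy, harmonic, 1 atm), 66.6 (free energy, low modes after Grimme, 1 M). From electronic energy to free energy, the second reaction's barrier in kcal/mol reads 62.5 (electronic energy), 64.1 (zero-point energy added), 62.7 (enthalpy), 77.2 (free energy, harmonic, 1 atm), 74.5 (free energy, low modes after Grimme, 1 M). Moving the standard state from 1 atm to 1 M lowers both free-energy barriers by 1.9 kcal/mol at 298.15 K (RT ln 24.46): in each reaction two molecules become one saddle point. What is left of the last step once the standard state is set aside, 0.0 in the first reaction and -0.8 kcal/mol in the second, is the low modes' treatment after Grimme.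

The second reaction's barrier is the higher in both: by 4.8 kcal/mol in electronic energy and by 7.9 kcal/mol in free energy (low modes after Grimme, 1 M), a gap wider by 3.1 kcal/mol. Step by step, the first reaction's barrier less the second's changes by -2.6 with zero-point energy, by +0.2 on the way to enthalpy, by -1.5 on the way to free energy and by +0.8 kcal/mol in the last step: together -3.1 kcal/mol, from -4.8 kcal/mol in electronic energy to -7.9 kcal/mol in free energy (low modes after Grimme, 1 M); a plus raises the first reaction's barrier against the second's. The largest of the four parts is that of zero-point energy; that step leads in 57 of every 100 pairs of this kind (a hydrogen at the changing bonds in one reaction alone; both from two molecules to one) drawn as this one is, computed alike, in which one step leads at all; the parts of zero-point energy and of the last step have opposite signs. With zero-point energy the first reaction's barrier changes by -1.0 and the second reaction's by +1.6 kcal/mol: the lower step, by 2.6 kcal/mol, is the first reaction's.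

C2-H2 sits in the methyl group at the end of the ketenimine chain, on the carbon next to C1. The first reaction has eight modes above 2,500 cm-1 in the two separate molecules and seven at the saddle point; the second has twelve and twelve; in both the first count equals the number of bonds to hydrogen atoms; C2-H2, the one bond to hydrogen that breaks in the first reaction, stands beside one such mode that is missing at its saddle point; the second reaction has no bond to hydrogen that breaks and keeps every such mode. Stretches of bonds to hydrogen stand apart from everything else, and the first reaction's zero-point step has -4.2 from the modes above 2,500 cm-1 and +3.2 kcal/mol from all other modes together, the second's -0.2 and +1.8 kcal/mol: the part of the modes above 2,500 cm-1 is the lower in the first reaction, by 4.0 kcal/mol. For the pair at hand, with H2 on a bond that breaks, the zero-point step is the lower where a hydrogen is among the atoms whose bonds form or break, as in 67 of 100 pairs of this kind; here every pair of the kind is counted, whichever step leads, and only the two zero-point steps are compared. In the first reaction one stretch of a bond to hydrogen, a mode above 2,500 cm-1, is there in the two separate molecules and not at the saddle point: that of the bond that breaks; its zero-point energy comes off the barrier; all other modes together take back 1.4 kcal/mol of the 4.0 kcal/mol that the modes above 2,500 cm-1 put between the two zero-point steps.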